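Bromo member: `O=[C:6]=[CH:4]Br.FC(F)C[CH:8]=[O:7]>>O=[C:6]1[C@@H:4](Br)[C@H:8](CC(F)F)[O:7]1`. Methyl member: `C[CH:4]=[C:6]=O.FC(F)C[CH:8]=[O:7]>>C[C@@H:4]1[C:6](=O)[O:7][C@H:8]1CC(F)F`. One class holds both reactions shown: taken from left to right as drawn, either one is a [2+2] cycloaddition of a ketene with a carbonyl compound to a beta-lactone.

The single change between the two: the bromo member carries a bromine atom on C4, and the methyl member carries a methyl group there. The rest of the drawing is shared, so I write it once for both. Left-hand side: two separate molecules. One is the ketene, with C4 double-bonded to C6 and C6 double-bonded to its oxygen. The other is the aldehyde `[O:7]=[CH:8]CC(F)F`, with C8 double-bonded to O7 and, on C8, a chain of two carbons ending in two fluorine atoms. Right-hand side: one molecule, built around a four-membered ring of C4, C6, O7 and C8. Two new bonds close that ring: C4-C8 forms, and C6-O7 forms. C4-C6 drops to a single bond, and C8-O7 drops to a single bond. Where the changed group sits: on the left it is on C4, a ketene carbon and itself an atom whose bonds change. On the right it is on that same atom, now a ring carbon bonded to both C6 and C8.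

Right-hand side less left-hand side, taken between the separate, relaxed molecules of the two sides: that is either member's reaction energy; reactants and products keep their gas-phase structures, and the solvent model is applied to these in a single-point calculation; which member has the lower, that is the more negative, reaction energy is said only for differences above 1.0 kcal/mol; only the medium changes; the reaction energies stay electronic and at B3LYP-D3(BJ)/def2-SVP. Taken in the gas phase, the reaction energy is -37.0 kcal/mol in the bromo member's case and -35.5 kcal/mol in the methyl member's; the bromo member's reaction energy is the lower of the two, by 1.5 kcal/mol. In a conductor-like polarizable continuum model of acetonitrile, -37.4 kcal/mol is computed as the reaction energy of the bromo member, -35.6 kcal/mol as that of the methyl member; the bromo member's reaction energy is the lower of the two, by 1.8 kcal/mol. Run the methyl member's reaction forwards and the bromo member's backwards, on paper: the energy of that exchange is the methyl member's reaction energy less the bromo member's. Putting the conductor-like model of acetonitrile in place of the gas phase shifts the bromo member's reaction energy by -0.4 kcal/mol and the methyl member's by -0.1 kcal/mol: the difference goes from +1.5 kcal/mol to +1.8 kcal/mol, a change of 0.3 kcal/mol. For 461 pairs from 357 reactions of the class, by size, reaction energies shift by 0.5 kcal/mol in the median and differences change by 0.3 kcal/mol; eight in ten differences change by no more than 0.8 kcal/mol; 393 pairs can be ranked in the gas phase, and in the conductor-like model of acetonitrile the ranking is unchanged in 383, reversed in none and lost, as too close, in 10; this pair is part of that count. Looking ahead to the next pair of this class, the difference in the gas phase is kept as the estimate in the conductor-like model of acetonitrile, with 0.8 kcal/mol either way covering eight cases out of ten; the ranking is kept in 383 of 393 ranked pairs; single reaction energies are shifted more, but less than twice as much: 0.5 kcal/mol against 0.3 kcal/mol in the median; what is measured is the change of medium, not the error of the continuum model. Held against that rule, this pair's difference changes by 0.3 kcal/mol, within the rule's 0.8 kcal/mol; the bromo member stays the lower member, in the gas phase and in the conductor-like model of acetonitrile.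

How often such an estimate holds was counted on some computed cases of the class; for further cases it may hold less often.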